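`CC/[CH:3]=[N+:4](/C)[O-:8].C[C:1]1=[CH:5]C1`

As drawn, an ethyl group and one hydrogen sit on C3 of the nitrone, next to N4, which bears a methyl group and O8; on the other partner, a cyclopropene, a methyl group sits on C1, and C5, across the double bond, carries one hydrogen. The step is drawn as `CC/[CH:3]=[N+:4](/C)[O-:8].C[C:1]1=[CH:5]C1>>CC[C@H:3]1[N:4](C)[O:8][C@:1]2(C)C[C@H:5]12`. As drawn, from left to right, this step is a 1,3-dipolar cycloaddition of a nitrone to an alkene. The ring that holds the reacting double bond sits under the dipole's middle atom, and the group on that ring's reacting carbon points away from that atom.

The nitrone is an open-chain molecule in which C3 is doubly bonded to N4, N4 carries a formal positive charge and O8 a formal negative charge. The cyclopropene is a three-membered carbon ring whose third member is a methylene carbon, and its double bond joins C1 to C5. The product side holds one neutral bicyclic molecule. Two bonds form, C3-C5 and O8-C1. C3-N4 drops to a single bond, and C1-C5 drops to a single bond. The new five-membered ring runs through C3, N4, O8, C1 and C5, and it shares C1-C5 with the three-membered ring. The formal charges on N4 and O8 are gone. C1 now bears O8, C5, the ring methylene carbon and the methyl group. C1, C3 and C5 are drawn as stereocentres in the product.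

Both levels are run on one set of geometries, from B3LYP-D3(BJ)/def2-SVP; electronic energies in the gas phase are used throughout; reaction energies are differences between the separate, relaxed molecules of the two sides. At B3LYP-D3(BJ)/def2-SVP this step's reaction energy is -50.8 kcal/mol; at ωB97M-V/def2-TZVP it is -55.0 kcal/mol: the reaction energy shifts by -4.2 kcal/mol. Within the class, over 482 counted steps, the median shift is -3.8 kcal/mol and eight of ten fall between -6.0 kcal/mol and -2.4 kcal/mol; not among those counted, this step lies inside that span. With a further step of this class in hand, the estimate of the reaction energy at ωB97M-V/def2-TZVP is the value at B3LYP-D3(BJ)/def2-SVP less 3.8 kcal/mol, allowing 2.2 kcal/mol (how far the span above reaches from its median); the margin is on the shift between the two levels alone, not on how accurate either level is. For this step the rule yields -50.8 kcal/mol less 3.8 kcal/mol, that is -54.6 kcal/mol; at ωB97M-V/def2-TZVP the calculation gives -55.0 kcal/mol, 0.4 kcal/mol away, inside the margin.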